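`C/[N+:1]([CH2-:6])=[CH:3]\C#N.CO/[CH:2]=[CH:5]/C`

Let me run this one slowly. Two bonds have to be made: C3-C2 forms and C6-C5 forms. No bond is broken outright. I write the whole change down as `C/[N+:1]([CH2-:6])=[CH:3]\C#N.CO/[CH:2]=[CH:5]/C>>CO[C@@H:2]1[C@@H:3](C#N)[N:1](C)[CH2:6][C@H:5]1C`.

Now the two molecules. The three-atom partner is `C/[N+:1]([CH2-:6])=[CH:3]\C#N`. N1 sits in the middle, bears a methyl group and the formal positive charge. On one side it carries C6, a methylene end drawn with the formal negative charge. On the other side it is doubly bonded to C3, and C3 holds the cyano group. The two-atom partner is `CO/[CH:2]=[CH:5]/C`. C2 carries the methoxy group, C5 carries a methyl group, and a double bond joins them.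

I pair the ends. C3 goes to C2. C6 goes to C5. C2 and C5 are already joined, and N1 already links C6 with C3, so a ring closes. The product is `CO[C@@H:2]1[C@@H:3](C#N)[N:1](C)[CH2:6][C@H:5]1C`, a saturated ring of five atoms: four carbons and one nitrogen. In the drawing C2-C5 drops to a single bond, and so does N1-C3. The shape of the transition state in the calculation is endo. Endo and exo go by the alkene's methyl group here, and not by its ether group.

My questions are these. Where on the path does the transition state lie? Do the bonds change in a single sweep or in separate phases? How high is the barrier?

I need two conventions. On bonding, bond orders are Wiberg bond orders in the IAO basis. On energy, what follows is electronic energy at B3LYP-D3(BJ)/def2-SVP in the gas phase wherever nothing else is named, with each barrier counted from the complex of the two partners.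

I start at the reactant end and look at the two gaps between the partners, cyano carbon to methoxy carbon and methylene carbon to methyl-bearing carbon. 3% into the stretch of the path in which the bonds change, the electronic energy at B3LYP-D3(BJ)/def2-SVP in the gas phase stands at 2.8 kcal/mol above the complex of the two partners; C3-C2 is 2.79 Å long (bond order 0.07), C6-C5 is 2.64 Å long (0.09).

That is where the atoms stand there. Now I want the top of the hill. The calculation finds that the transition state lies at 29% of the stretch of the path in which the bonds change. As for its character, judged by how far the bond changes have come, the transition state is early.

Next I move past the top and look at the same two contacts again, with the energy beside them. 48% into the stretch of the path in which the bonds change, the electronic energy at B3LYP-D3(BJ)/def2-SVP in the gas phase stands at 1.2 kcal/mol above the complex of the two partners; C3-C2 is 2.42 Å long (bond order 0.41), C6-C5 is 1.94 Å long (0.67).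

How does each new bond pace itself over the stretch? For the one at the cyano carbon, C3-C2 reaches half of its change at 55% of the stretch of the path in which the bonds change. For the one at the methylene carbon, C6-C5 reaches half of its change at 39% of that stretch.

And the number of phases? Here along the path the bonds change in one stage.

One question is left, the height. The path itself has a barrier in electronic energy above the complex of the two partners at B3LYP-D3(BJ)/def2-SVP in the gas phase that comes to 6.5 kcal/mol. On the same geometries, the second method yields a barrier in electronic energy above the complex of the two partners at ωB97M-V/def2-TZVP//B3LYP-D3(BJ)/def2-SVP in the gas phase that comes to 8.9 kcal/mol.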